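Look at what sits on the reacting atoms in `C[CH:9](C)[C@@H:1](N)[CH2:6][CH:5]=O>>N[CH:1]=[CH2:6].C[CH:9](C)[CH:5]=O`: an amino group and an isopropyl group share one carbon, and an aldehyde group stands two carbons along the chain. The steps of one class all share one pattern of changing bonds between the same elements; in this step a carbon-carbon bond forms, two carbon-carbon bonds break and a carbon-carbon single bond becomes a double bond; the members are steps that start from one molecule, taken from two public data sets and computed anew. In the steps of one class the same bonds change and the same ones share an atom; the members have at most 10 non-hydrogen atoms.

What is the reactant, then? It is an open-chain amino aldehyde. C1 carries four different groups: the amino group, a hydrogen, the isopropyl group through its central carbon C9, and the methylene carbon C6. That makes C1 a stereocentre, and the drawing fixes its configuration. C6 has two hydrogens and links C1 to C5. C5 is the aldehyde carbon, with its oxygen and its hydrogen. C9 bears two methyl groups and a hydrogen.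

Which bonds change? C1-C9 breaks, C6-C5 breaks, and C9-C5 forms. C1-C6 rises to a double bond. At the saddle point, C1, C6, C5 and C9 form a ring of four atoms.

And what do you get from the one molecule? You get two. The first is `[CH2:6]=[CH:1]N`, an enamine with the new double bond C1-C6; C1 bears the amino group and one hydrogen, and the stereocentre is gone. The second is `C[CH:9](C)[CH:5]=O`, an aldehyde in which the new bond C9-C5 puts the isopropyl group on the aldehyde carbon.

In this class one molecule passes through the saddle point; level, geometries and harmonic frequencies: B3LYP-D3(BJ)/def2-SVP; an ideal gas, 298.15 K, 1 atm; barriers count from the minimum at the reactant end of the path. A Gibbs free energy of activation adds to the electronic barrier the changes in zero-point energy, thermal enthalpy and, times minus the temperature, entropy. This step's barrier goes from 70.2 kcal/mol in electronic energy to 68.5 kcal/mol in free energy: by -1.7 kcal/mol. 406 steps of the class are counted: their median correction is -2.1 kcal/mol, and four of five run from -3.5 kcal/mol to -1.0 kcal/mol; this step's correction lies inside that range. To estimate a further step of this class, take 2.1 kcal/mol off its electronic barrier and expect to be within 1.4 kcal/mol, as for at least four in five counted steps. Tried on this step: 70.2 kcal/mol with 2.1 kcal/mol taken off comes to 68.1 kcal/mol; the calculation gives 68.5 kcal/mol: 0.4 kcal/mol off, inside the margin.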